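Two new bonds have to be made in `C[C:9](C)=[N+:2]=[N-:8].C/[CH:1]=[CH:6]\C1CCC1>>C[C:9]1(C)[N:2]=[N:8][C@H:6](C2CCC2)[C@@H:1]1C`: C9-C1 and N8-C6. C1-C6 drops to a single bond. C9-N2 drops to a single bond as well. C9, N2, N8, C6 and C1 then make up a ring of five atoms, which carries two methyl groups on C9, a methyl group on C1 and the cyclobutyl group on C6. The step drawn here, read from left to right, is a 1,3-dipolar cycloaddition of a diazo compound to an alkene.

How high is the saddle point on the way to that ring, and what does a quoted height refer to? Here the level is ωB97M-V/def2-TZVP//B3LYP-D3(BJ)/def2-SVP in the gas phase, energies are told in electronic energy and a barrier is measured from the separated molecules, save where something else is named. On that footing the calculation gives a 14.0 kcal/mol barrier in electronic energy above the separated molecules at ωB97M-V/def2-TZVP//B3LYP-D3(BJ)/def2-SVP in the gas phase.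

What becomes of this number when the vibrations of the molecules enter? With zero-point energy counted in, the step has a 15.4 kcal/mol barrier in electronic energy with zero-point energy above the separated molecules at ωB97M-V/def2-TZVP//B3LYP-D3(BJ)/def2-SVP in the gas phase. In enthalpy it shows a 14.5 kcal/mol barrier in enthalpy above the separated molecules at ωB97M-V/def2-TZVP//B3LYP-D3(BJ)/def2-SVP in the gas phase. Free energy is the next kind, and there the calculation arrives at a 28.6 kcal/mol barrier in free energy (harmonic, 1 atm) above the separated molecules at ωB97M-V/def2-TZVP//B3LYP-D3(BJ)/def2-SVP in the gas phase.

And the soft vibrations? The treatment of low modes after Grimme gives each vibration an entropy between that of a harmonic oscillator and that of a free rotor, closer to the rotor the softer the vibration, while zero-point energy and enthalpy stay harmonic. Under that treatment the step has a 29.1 kcal/mol barrier in free energy (low modes after Grimme, 1 atm) above the separated molecules at ωB97M-V/def2-TZVP//B3LYP-D3(BJ)/def2-SVP in the gas phase. The standard state is the remaining choice of this kind: the harmonic route then yields a 26.7 kcal/mol barrier in free energy (harmonic, 1 M) above the separated molecules at ωB97M-V/def2-TZVP//B3LYP-D3(BJ)/def2-SVP in the gas phase, and the low-mode route yields a 27.2 kcal/mol barrier in free energy (low modes after Grimme, 1 M) above the separated molecules at ωB97M-V/def2-TZVP//B3LYP-D3(BJ)/def2-SVP in the gas phase.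

What happens to the electronic barrier when the structures stay and the method changes? Keeping the structures of the saddle point and of the minima on both sides as B3LYP-D3(BJ)/def2-SVP gave them, the barrier in electronic energy above the separated molecules in the gas phase is 10.8 kcal/mol at B3LYP-D3(BJ)/def2-SVP, 19.7 kcal/mol at B3LYP/6-31G(d), 13.5 kcal/mol at B3LYP-D3(BJ)/def2-TZVP, 15.7 kcal/mol at M06-2X/def2-TZVP and 14.0 kcal/mol at ωB97M-V/def2-TZVP. Set against the level of the geometries, in electronic energy in the gas phase, the change from B3LYP-D3(BJ)/def2-SVP to B3LYP/6-31G(d)//B3LYP-D3(BJ)/def2-SVP raises the barrier, counted from the separated molecules, by 8.9 kcal/mol. In electronic energy in the gas phase, the change from B3LYP-D3(BJ)/def2-SVP to B3LYP-D3(BJ)/def2-TZVP//B3LYP-D3(BJ)/def2-SVP raises the barrier, counted from the separated molecules, by 2.7 kcal/mol. In electronic energy in the gas phase, the change from B3LYP-D3(BJ)/def2-SVP to M06-2X/def2-TZVP//B3LYP-D3(BJ)/def2-SVP raises the barrier, counted from the separated molecules, by 4.9 kcal/mol.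

Last, what happens to the barrier once a continuum surrounds the molecules? At B3LYP-D3(BJ)/def2-SVP, in electronic energy, a conductor-like polarizable continuum model of acetonitrile in place of the gas phase moves the barrier, counted from the separated molecules, by 0.8 kcal/mol: the two values count as about the same. At B3LYP-D3(BJ)/def2-SVP, in electronic energy, the SMD (solvation model based on density) continuum model of acetonitrile in place of the gas phase moves the barrier, counted from the separated molecules, by 0.6 kcal/mol: the two values count as about the same. At B3LYP-D3(BJ)/def2-SVP, in electronic energy, a conductor-like polarizable continuum model of toluene in place of the gas phase moves the barrier, counted from the separated molecules, by 0.5 kcal/mol: the two values count as about the same. At B3LYP-D3(BJ)/def2-SVP, in electronic energy, the SMD (solvation model based on density) continuum model of toluene in place of the gas phase moves the barrier, counted from the separated molecules, by 0.8 kcal/mol: the two values count as about the same.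

Where does the step lead, once the ring is closed? The path ends with a reaction energy of -38.3 kcal/mol in electronic energy between the minima at the two ends of the path at ωB97M-V/def2-TZVP//B3LYP-D3(BJ)/def2-SVP in the gas phase. It also shows a reaction energy of -29.2 kcal/mol in electronic energy between the minima at the two ends of the path at B3LYP-D3(BJ)/def2-SVP in the gas phase.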